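Student: When someone quotes the barrier for this cycloaddition, which number do they mean?

Let us begin with the structures. One partner is `o1[cH:6][cH:5][cH:8][cH:3]1`, a ring of five atoms in which the oxygen is bonded to both C6 and C3, with C5 and C8 between them at the back of the ring. The other partner is `CC/[CH:9]=[CH:7]/[N+](=O)[O-]`. Its double bond C9-C7 carries an ethyl group on C9 and a nitro group on C7, on opposite sides as drawn. The product is `CC[C@H:9]1[C@@H:6]2O[C@@H:3]([CH:8]=[CH:5]2)[C@@H:7]1[N+](=O)[O-]`. Reading one drawing against the other, C6-C9 forms and C3-C7 forms. C6-C5 drops to a single bond, C8-C3 drops to a single bond, and C9-C7 drops to a single bond. C5-C8 rises to a double bond. The oxygen stays where it was and now bridges C6 and C3 in the bicyclic product. At the saddle point the reacting atoms form a ring of six atoms, and the approach is exo.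

That is one saddle point. How high does it lie, and above what? A convention comes before any number: what follows is electronic energy at ωB97M-V/def2-TZVP on geometries from B3LYP-D3(BJ)/def2-SVP in the gas phase wherever nothing else is named, with each barrier counted from the separated molecules.

For this step the calculation finds a barrier of 19.5 kcal/mol in electronic energy above the separated molecules at ωB97M-V/def2-TZVP//B3LYP-D3(BJ)/def2-SVP in the gas phase.

Now the starting point of the count. What does the climb come to from another zero? The same saddle point then has a barrier of 24.6 kcal/mol in electronic energy above the complex of the two partners at ωB97M-V/def2-TZVP//B3LYP-D3(BJ)/def2-SVP in the gas phase.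

How far apart do the two zeros lie at the level of the geometry itself? There, counted from the complex of the two partners the barrier in electronic energy at B3LYP-D3(BJ)/def2-SVP in the gas phase is 6.2 kcal/mol higher than counted from the separated molecules. One caution: in a basis of this size each partner borrows the other's basis functions once the two are close, which lowers the complex and the transition state by a few kcal/mol against the separated molecules (basis-set superposition).

Next, the level of theory. What do other levels give for unchanged geometries? Side by side, with the saddle point and the minima on both sides kept as optimised at B3LYP-D3(BJ)/def2-SVP, the barrier in electronic energy above the separated molecules in the gas phase comes to 16.4 kcal/mol at B3LYP-D3(BJ)/def2-SVP, 14.9 kcal/mol at B3LYP-D3(BJ)/6-31G(d), 20.0 kcal/mol at B3LYP-D3(BJ)/def2-TZVP, 15.4 kcal/mol at M06-2X/6-31G(d) and 19.5 kcal/mol at ωB97M-V/def2-TZVP.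

Each of these can be set against the geometry's own level. For the triple-zeta basis, in electronic energy in the gas phase, the change from B3LYP-D3(BJ)/def2-SVP to B3LYP-D3(BJ)/def2-TZVP//B3LYP-D3(BJ)/def2-SVP raises the barrier, counted from the separated molecules, by 3.6 kcal/mol. For the other double-zeta basis, in electronic energy in the gas phase, the change from B3LYP-D3(BJ)/def2-SVP to B3LYP-D3(BJ)/6-31G(d)//B3LYP-D3(BJ)/def2-SVP lowers the barrier, counted from the separated molecules, by 1.6 kcal/mol. With the other functional, in electronic energy in the gas phase, the change from B3LYP-D3(BJ)/def2-SVP to M06-2X/6-31G(d)//B3LYP-D3(BJ)/def2-SVP lowers the barrier, counted from the separated molecules, by 1.1 kcal/mol.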